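Across `C[C:5](=O)[C@@H:4](C)/[N:2]=[CH:9]/N>>C[C:5](=O)[C@@H:9](N)/[N:2]=[CH:4]\C`, the bond to be made is C5-C9 and the bond to be broken is C4-C5. What is called its class here: steps of two public data sets, computed anew, whose bonds form, break and change in order between the same elements and in the same pattern as this one's.

The reactant, `C[C:5](=O)[C@@H:4](C)/[N:2]=[CH:9]/N`, is a formamidine: an open chain with one stereocentre, at C4. Its carbon C9 bears one hydrogen and an amino group and is double-bonded to N2. N2 has a single bond to C4, and C4 bears one hydrogen, a methyl group and an acetyl group, attached through its carbonyl carbon C5. As drawn, C4 and the amino group stand trans across the double bond between C9 and N2. C5 carries a methyl group and the carbonyl oxygen, and it keeps both through the step. The acetyl group is the unit that changes partner: C4-C5 breaks, and C5-C9 is the new bond. N2 lies between the two carbons that exchange the acetyl group, and its two bonds change in order: C4-N2 rises to a double bond, and C9-N2 drops to a single bond. The amino group stays on C9 and the methyl group stays on C4, and every hydrogen stays on the atom that bore it in the reactant. At the saddle point the reacting atoms C4, C5, C9 and N2 form a ring of four atoms. The product, `C/[CH:4]=[N:2]\[C@H:9](N)[C:5](C)=O`, is an imine: C4 now bears one hydrogen and the methyl group, and C9, now the stereocentre, bears one hydrogen, the amino group, the acetyl group and N2. As drawn, C9 and the methyl group stand cis across the new double bond.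

On geometries from B3LYP-D3(BJ)/def2-SVP throughout: electronic energies in the gas phase, with barriers from the minimum at the reactant end of the path. From M06-2X/def2-TZVP to ωB97M-V/def2-TZVP this step's barrier goes from 78.0 kcal/mol to 80.5 kcal/mol: by +2.5 kcal/mol. The class's own record, 135 steps computed alike: a median move of +0.7 kcal/mol, eight of ten from -1.7 kcal/mol to +2.5 kcal/mol: this step lies at the upper edge of that span. For a next step of this class computed alike: add the class's median to the barrier at M06-2X/def2-TZVP and allow for 2.4 kcal/mol: in eight of ten or more of these steps the sum lay that near the barrier at ωB97M-V/def2-TZVP. On this step itself 78.0 kcal/mol with the median added gives 78.7 kcal/mol, 1.8 kcal/mol from the 80.5 kcal/mol at ωB97M-V/def2-TZVP: within that allowance; with nothing added the two barriers lie 2.5 kcal/mol apart; this step is one of the 135 steps counted.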